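Which groups sit at the reacting atoms in `CO[C:2](C)=[C:7]=O.C[CH:6]=[O:5]>>CO[C@:2]1(C)[C:7](=O)[O:5][C@@H:6]1C`? In the ketene `CO[C:2](C)=[C:7]=O`, C2 carries a methoxy group and a methyl group and is doubly bonded to C7, and C7 also carries a doubly bonded oxygen. In the aldehyde `C[CH:6]=[O:5]`, C6 carries a methyl group and a hydrogen and is doubly bonded to O5.

As drawn, from left to right, this step is a [2+2] cycloaddition of a ketene with a carbonyl compound to a beta-lactone.

Which bonds are new on the product side? C2-C6 forms, and C7-O5 forms.

Which bonds are gone? Two double bonds are gone as such: C2-C7 drops to a single bond, and C6-O5 drops to a single bond.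

What is the product? The beta-lactone `CO[C@:2]1(C)[C:7](=O)[O:5][C@@H:6]1C` holds a four-membered ring. In that ring, C2 is bonded to C6 and C7, and O5 is bonded to C6 and C7. C7 is the carbonyl carbon of the lactone, and C2 and C6 are drawn as stereocentres.

A reaction energy is the difference between the separate, relaxed molecules of the two sides; both levels are run on one set of geometries, from B3LYP-D3(BJ)/def2-SVP; the comparison is of electronic energies in the gas phase.

The reaction energy of this step is -42.5 kcal/mol at B3LYP-D3(BJ)/def2-SVP, -35.6 kcal/mol at B3LYP-D3(BJ)/def2-TZVP, a shift of +6.9 kcal/mol.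

For this class (383 counted steps), the median shift is +6.3 kcal/mol and eight of ten fall between +5.4 kcal/mol and +7.4 kcal/mol; this step is among those counted and lies inside that span.

On a further step of the class, add 6.3 kcal/mol to its reaction energy at B3LYP-D3(BJ)/def2-SVP to estimate the one at B3LYP-D3(BJ)/def2-TZVP, with a margin of 1.1 kcal/mol, that span's farthest reach from its median; the margin is on the shift between the two levels alone, not on how accurate either level is.

Applied to this step, the rule turns -42.5 kcal/mol into -36.2 kcal/mol (plus 6.3 kcal/mol); at B3LYP-D3(BJ)/def2-TZVP the calculation gives -35.6 kcal/mol; the two values lie 0.6 kcal/mol apart, inside the margin. With the geometries unchanged, a better level, ωB97M-V/def2-TZVP, gives this step a reaction energy of -43.5 kcal/mol.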